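The question is which bonds are new and which are gone across the step `O=C(c1cccc[c:3]1-[c:5]1[n:7][o:4][c:2](=O)[o:8]1)C(F)(F)F>>O=C(c1cccc[c:3]1[N:7]=[C:5]=[O:8])C(F)(F)F.O=[C:2]=[O:4]`, and which molecules stand on each side. The single molecule on the left, `O=C(c1cccc[c:3]1-[c:5]1[n:7][o:4][c:2](=O)[o:8]1)C(F)(F)F`, carries two groups on adjacent carbons of its benzene ring: a trifluoroacetyl group and a dioxazolone ring of five atoms. The step drawn here, read from left to right, is a loss of carbon dioxide from a dioxazolone to an isocyanate (the Lossen type). The dioxazolone hangs on the benzene ring through C3-C5, where C3 is the benzene carbon next to the one bearing the trifluoroacetyl group and C5 is a ring carbon of the dioxazolone. Inside that ring stand N7-O4 and C2-O8, and C2 also bears a carbonyl oxygen outside the ring. The right side has two molecules. One is the isocyanate `[O:8]=[C:5]=[N:7][c:3]1ccccc1C(=O)C(F)(F)F`, with its nitrogen N7 on the benzene carbon C3, C5 as its central carbon and O8 as its terminal oxygen. The other is carbon dioxide, `O=[C:2]=[O:4]`, with C2 as its central carbon, O4 as one of its oxygens and the former carbonyl oxygen as the second. The new bond on the product side is C3-N7. Three drawn bonds are gone: C3-C5 breaks, N7-O4 breaks and C2-O8 breaks. In the same step C5-O8 rises to a double bond, and O4-C2 rises to a double bond. A reaction energy here is the product side's energy less the reactant side's, taken between the separate, relaxed molecules of the two sides; geometries, harmonic frequencies and energies are all computed at B3LYP-D3(BJ)/def2-SVP in the gas phase; the class is one in which one molecule becomes two. The correction of this step is -2.5 kcal/mol: its reaction energy is -47.2 kcal/mol in electronic energy and -49.7 kcal/mol with zero-point energy. Zero-point energy is what vibrations hold even at absolute zero; one molecule ends as two, so some vibrations have turned into free motion, and the product side holds less zero-point energy. Taking every class together, over 8,144 computed steps in which one molecule becomes two, none larger than 24 non-hydrogen atoms, around a median of -3.8 kcal/mol, four in five of the corrections lie from -5.0 kcal/mol to -2.4 kcal/mol; for a step whose class is not counted, that gives: electronic reaction energy less 3.8 kcal/mol, margin 1.4 kcal/mol. For the 256 steps counted in this class alone the correction has a median of -2.6 kcal/mol and spans -2.8 kcal/mol to -2.5 kcal/mol in four cases of five; this step's own correction lies at the upper end of that range. To estimate the reaction energy with zero-point energy of a further step of this class, take 2.6 kcal/mol off its electronic reaction energy and allow 0.2 kcal/mol, that range's farthest reach from its median; a margin here is on the correction alone, not on the reaction energy's own accuracy. The coarser rule, worked on this step, gives -51.0 kcal/mol where the calculation has -49.7 kcal/mol: 1.3 kcal/mol apart, inside the coarser rule's margin of 1.4 kcal/mol. By the class's median, -47.2 kcal/mol less 2.6 kcal/mol, the estimate for this step is -49.8 kcal/mol: a gap of 0.1 kcal/mol to the computed -49.7 kcal/mol, inside the class's margin of 0.2 kcal/mol; on this step the class's rule is the closer of the two.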